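`C[Si](C)(C)C[C:9](=O)[O:6]/[CH:5]=[CH:8]\[CH:4]=[N:7]\C`

Take N7-C9, which has to be made, and O6-C9, which has to be broken, as you read this reaction: `C[Si](C)(C)C[C:9](=O)[O:6]/[CH:5]=[CH:8]\[CH:4]=[N:7]\C>>C[Si](C)(C)C[C:9](=O)[N:7](C)/[CH:4]=[CH:8]\[CH:5]=[O:6]`. As drawn, from left to right, this step is a 1,5-shift of an acyl group from oxygen to nitrogen.

What do you have on the left? The molecule is an ester, with C9 as its carbonyl carbon and O6 as its single-bonded oxygen. From O6 a chain of three carbons runs through C5, C8 and C4 to N7. C5 is doubly bonded to C8, and C4 is doubly bonded to N7, so one end of the chain is an enol ester and the other an imine.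

And on the right? The molecule is an amide, with N7 bonded to C9 and C4, and its chain ends at C5 in an aldehyde, with O6 as the carbonyl oxygen. What has happened along the chain? N7-C4 drops to a single bond, and C8-C5 drops to a single bond. C4-C8 rises to a double bond, and C5-O6 rises to a double bond.

What sits at the reacting atoms? N7 carries a methyl group. C9 carries its carbonyl oxygen and a methylene group, and that methylene group bears the trimethylsilyl group.

One set of geometries, optimised at B3LYP-D3(BJ)/def2-SVP, serves both levels; electronic energies in the gas phase are used throughout; a reaction energy is the difference between the reactant and the product, each at its lowest located minimum. This step's reaction energy reads -6.1 kcal/mol at B3LYP-D3(BJ)/def2-SVP and -3.3 kcal/mol at ωB97M-V/def2-TZVP, a shift of +2.8 kcal/mol. Among the 156 steps counted for this class, the median shift is +2.6 kcal/mol and eight of ten fall between +0.7 kcal/mol and +3.4 kcal/mol; this step, one of those counted, lies inside that span. On a further step of the class, the estimate of the reaction energy at ωB97M-V/def2-TZVP is the value at B3LYP-D3(BJ)/def2-SVP plus 2.6 kcal/mol, usually to within 1.9 kcal/mol, as far as that span reaches from the median; that margin is on the change of level alone. Worked on this step, -6.1 kcal/mol plus 2.6 kcal/mol makes -3.5 kcal/mol; at ωB97M-V/def2-TZVP the calculation gives -3.3 kcal/mol; the difference, 0.2 kcal/mol, is inside the margin.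

How often such an estimate holds was counted on some computed cases of the class; for further cases it may hold less often.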